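`CC[C:5]#[N+:1][CH2-:9].C1COC([C:4]#[N:7])O1`

Start with the groups on the reacting atoms. In the nitrile ylide, C5 carries an ethyl group and is bonded to N1, which has no other substituent and bears the formal positive charge. N1 is in turn bonded to C9, a methylene carbon with the formal negative charge. The nitrile partner has its carbon C4 triply bonded to N7. On its other side, C4 is bonded to a ring carbon that holds two oxygens. That ring has five members: the carbon with its hydrogen, the two oxygens and two methylene carbons.

Drawn out, the reaction is `CC[C:5]#[N+:1][CH2-:9].C1COC([C:4]#[N:7])O1>>CC[C:5]1=[N:1][CH2:9][N:7]=[C:4]1C1OCCO1`.

As drawn, from left to right, this step is a 1,3-dipolar cycloaddition of a nitrile ylide to a nitrile.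

Two bonds form: C5-C4 joins the two carbon ends, and C9-N7 joins the methylene carbon to the nitrile nitrogen. The product holds a new five-membered ring beside the old one. Its atoms run C5, N1, C9, N7, C4 and back to C5, with the ethyl group on C5 and the old ring on C4, so the two substituents stand on neighbouring ring atoms. In the drawing, N1 is now doubly bonded to C5 and singly bonded to C9, while N7 is doubly bonded to C4 and singly bonded to C9. C9 therefore stands as a methylene carbon between two nitrogens, and C4-N7 is drawn double where it was triple.

For what comes next, energies are given in electronic energy at B3LYP-D3(BJ)/def2-SVP in the gas phase, unless something else is named, and a barrier is counted from the complex of the two partners. Likewise, by bond order is meant the Wiberg bond order in the IAO basis, by charge the IAO charge.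

The pairs to watch are C5 with C4 and C9 with N7: 26% into the stretch of the path in which the bonds change, the electronic energy at B3LYP-D3(BJ)/def2-SVP in the gas phase stands at 6.5 kcal/mol above the complex of the two partners; C5-C4 is 2.35 Å long (bond order 0.17), C9-N7 is 2.74 Å long (0.10).

Where on the path does the transition state lie?

The transition state lies at 39% of the stretch of the path in which the bonds change.

How far have the two forming bonds changed at that point?

The two forming bonds have made 22% of their change in bond order at the transition state, on average: by that measure (under 40% early, over 60% late) it is early; where it lies on the way, in per cent of the stretch, is another measure.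

And how high does the transition state stand?

The climb comes out as a 7.5 kcal/mol barrier in electronic energy above the complex of the two partners at B3LYP-D3(BJ)/def2-SVP in the gas phase. Beside it stands an 8.8 kcal/mol barrier in electronic energy above the complex of the two partners at ωB97M-V/def2-TZVP//B3LYP-D3(BJ)/def2-SVP in the gas phase.

Along the path the bonds change in one stage.

Now back to C5-C4 and C9-N7: 50% into the stretch of the path in which the bonds change, the electronic energy at B3LYP-D3(BJ)/def2-SVP in the gas phase stands at 6.2 kcal/mol above the complex of the two partners; C5-C4 is 2.05 Å long (bond order 0.43), C9-N7 is 2.42 Å long (0.29).

At 50% of that stretch the path is not yet at its end: the energy there lies 64.4 kcal/mol above the minimum at the product end of the path. The whole step comes out with a -58.2 kcal/mol reaction energy in electronic energy between the minima at the two ends of the path at B3LYP-D3(BJ)/def2-SVP in the gas phase.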